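Put yourself in the forecaster's seat: you see the structures, you are told which bonds change, the level and the medium, and you have no number from the calculation. Here is the step: `O=[N+]([O-])c1ccc([C:4]#[N+:9][CH2-:7])cc1.C[C:5]#[CH:3]>>C[C:5]1=[CH:3][C:4](c2ccc([N+](=O)[O-])cc2)=[N:9][CH2:7]1`. The step drawn here, read from left to right, is a 1,3-dipolar cycloaddition of a nitrile ylide to an alkyne. Partner A is `[CH2-:7][N+:9]#[C:4]c1ccc([N+](=O)[O-])cc1`, which bears C4, C7 and N9, and partner B is `[CH:3]#[C:5]C`, which bears C3 and C5.

Read the drawing atom by atom. C4 carries the ring with the nitro group and is joined to N9, and N9 is joined to the methylene end C7. In partner B a triple bond joins C3 and C5; C3 carries a hydrogen and C5 carries the methyl group. Two bonds form, C4-C3 and C7-C5, so a five-membered ring closes.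

What can you reason from this much? The forecaster reasoned that the ylide should be among the most reactive partners of its kind. It expected a high-lying occupied orbital on C7 and an electrophilic C4, a polarity that is probably mistaken, since the nucleophilic end of such an ylide is usually the nitrile carbon, here C4. On that premise, the forecaster thought the nitro group should temper C7 and sharpen C4. It reasoned that the methyl group should push density toward C3. The forecaster concluded that C4-C3 should therefore be the shorter bond at the transition state and C7-C5 the longer one. It judged that distortion should cost the two linear partners little. A reactive ylide and cheap distortion would then ease the climb from the complex of the two partners. The forecaster reasoned that an exothermic ring closure should put the transition state early, with both forming bonds still long.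

Now the calculation, and the geometry comes up for inspection straight away. How long is each forming bond? The new bond at C3 ends up with a C4-C3 distance of 1.48 Å at the product end of the path, and the transition state has a C4-C3 distance of 2.37 Å at the transition state. The forecast of 2.25 Å for C4-C3 proved 0.12 Å too short, which counts as a hit. For the new bond at C5, the path closes with a C7-C5 distance of 1.51 Å at the product end of the path, and the transition state has a C7-C5 distance of 2.54 Å at the transition state. The forecast of 2.70 Å for C7-C5 proved 0.16 Å too long.

Next comes a second measure of the same bonds. By bond order is meant the Wiberg bond order in the IAO basis, by charge the IAO charge, at B3LYP-D3(BJ)/def2-SVP. What do you find at the saddle point? The forming pair shows a C4-C3 bond order of 0.22 at the transition state beside a C7-C5 bond order of 0.20. The bond order of C4-C3 at the transition state, 0.22, and that of C7-C5, 0.20, are about the same. The bonds already present in the partners carry a C4-N9 bond order of 2.08 at the transition state, a C3-C5 bond order of 2.64 and a C7-N9 bond order of 1.45.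

How far along the path does that put you? Along the path the bonds change in one stage. Bond by bond, C4-C3 stands at 20% of its change in bond order at the transition state, and C7-C5 stands at 19% of its change in bond order. C4-C3 and C7-C5 are about equally far along at the transition state, and the computed structure has a synchronicity of 0.98 at the transition state. The two forming bonds have made 20% of their change in bond order on average at the transition state. As for the place of the transition state on the path, the blind forecast that the transition state would be early holds: this is an early transition state.

What passes between the partners at that point? Partner A has given up 0.08 e of charge at the transition state, and partner B has taken up 0.08 e of charge at the transition state. Among the frontier orbitals, the gap from the HOMO of partner A to the LUMO of partner B at B3LYP-D3(BJ)/def2-SVP, 7.2 eV, is larger than the gap from the HOMO of partner B to the LUMO of partner A at B3LYP-D3(BJ)/def2-SVP, 4.7 eV.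

That leaves the energies. Here the level is ωB97M-V/def2-TZVP//B3LYP-D3(BJ)/def2-SVP in the gas phase, energies are told in electronic energy and a barrier is measured from the complex of the two partners, save where something else is named. What does it cost to bend each partner into shape? The electronic distortion energy of partner B at B3LYP-D3(BJ)/def2-SVP in the gas phase, 6.9 kcal/mol, is smaller than that of partner A, 10.9 kcal/mol. Now put the pieces of the climb side by side. The 10.9 kcal/mol of electronic energy to distort partner A, the 6.9 kcal/mol of electronic energy to distort partner B and the electronic interaction energy of -10.6 kcal/mol between them add up to the barrier of 7.2 kcal/mol in electronic energy above the separated molecules at B3LYP-D3(BJ)/def2-SVP in the gas phase. At the far end of the path stands a reaction energy of -92.5 kcal/mol between the minima at the two ends of the path, in electronic energy at ωB97M-V/def2-TZVP//B3LYP-D3(BJ)/def2-SVP in the gas phase. And the climb itself, from the start of the path? The computed step has a barrier that comes to 15.1 kcal/mol above the complex of the two partners, in electronic energy at ωB97M-V/def2-TZVP//B3LYP-D3(BJ)/def2-SVP in the gas phase. The blind forecast of 8.0 kcal/mol for the barrier in electronic energy above the complex of the two partners at ωB97M-V/def2-TZVP//B3LYP-D3(BJ)/def2-SVP in the gas phase proved 7.1 kcal/mol too low.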